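`[H]/N=C\[NH:8][CH2:9][NH:2][C:6]#N`

Read the chain from one end: a cyano group sits on N2, a formimidoyl group sits on N8, and one methylene carbon, C9, links the two nitrogens: `[H]/N=C\[NH:8][CH2:9][NH:2][C:6]#N>>[NH:2]=[CH2:9].[H]/N=C\[NH:8][C:6]#N`. A carbon-nitrogen bond forms, two carbon-nitrogen bonds break and a carbon-nitrogen single bond becomes a double bond: this step and the other members of its class, steps that start from one molecule, taken from a public data set and computed anew, share this pattern of bonds. The class takes in which changing bonds share an atom and leaves out all else in a structure; in size the members go up to 10 non-hydrogen atoms.

The starting molecule is an open chain with no ring in it. N2 carries one hydrogen, C9 and the cyano carbon C6. N8 carries one hydrogen, C9 and the carbon of the formimidoyl group. C9 carries two hydrogens and is bonded only to the two nitrogens. C6, as drawn, has a triple bond to its own nitrogen, which bears no label, and a single bond to N2. The formimidoyl group ends in a carbon-nitrogen double bond whose nitrogen carries a hydrogen.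

One molecule gives two. The bond N2-C6 breaks, and C6 takes N8 as its new partner: N8-C6 forms. The bond C9-N8 breaks, and C9-N2 rises to a double bond. At the saddle point the reacting atoms N2, C9, N8 and C6 form a ring of four atoms. One product is methanimine, with N2 bearing one hydrogen and C9 two. In the other product, N8 bears the cyano group, one hydrogen and the formimidoyl group.

In this class one molecule passes through the saddle point; level, geometries and harmonic frequencies: B3LYP-D3(BJ)/def2-SVP; an ideal gas, 298.15 K, 1 atm; barriers count from the minimum at the reactant end of the path. A free energy of activation holds more than the electronic barrier: the changes in zero-point energy and thermal enthalpy, and the entropy change times minus the temperature. In electronic energy the barrier is 78.2 kcal/mol, in free energy 76.6 kcal/mol: this step's correction comes to -1.6 kcal/mol. Four in five of 156 counted steps of the class show a correction from -3.6 kcal/mol to -0.6 kcal/mol, median -1.9 kcal/mol; this step's correction lies inside that range. With 1.9 kcal/mol taken off, the electronic barrier met the barrier in free energy within 1.7 kcal/mol in at least four of five counted steps; the same serves for a further step of the class. 78.2 kcal/mol less 1.9 kcal/mol leaves 76.3 kcal/mol; computed: 76.6 kcal/mol; the gap, 0.3 kcal/mol, lies inside the margin.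

How often such an estimate holds was counted on some computed cases of the class; for further cases it may hold less often.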